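The ring of atoms in which the bonds change is best approached from the reaction as drawn: `C1CC1[N+:2](=[CH2:3])[O-:6].C/[CH:7]=[CH:8]/C=O>>C[C@@H:7]1[O:6][N:2](C2CC2)[CH2:3][C@H:8]1C=O`. As drawn, from left to right, this step is a 1,3-dipolar cycloaddition of a nitrone to an alkene. The nitrone is `C=[N+]([O-])C1CC1`, the alkene is `C/C=C/C=O` and the product is `C[C@@H]1ON(C2CC2)C[C@H]1C=O`.

Five atoms make up the reacting ring at the saddle point: C3, N2 and O6 from the nitrone, C7 and C8 from the alkene. The calculation describes the shape of this transition state as endo, with the formyl group s-cis to the alkene's reacting double bond, and those terms are taken here just as it gives them.

In the nitrone, C3 is a methylene end, doubly bonded to N2. N2 carries the formal positive charge, and O6, singly bonded to N2, carries the formal negative charge. N2 also bears the cyclopropyl group, which is carried unchanged into the product. In the alkene, C7 and C8 each hold one hydrogen and one substituent: C7 bears a methyl group and C8 a formyl group, and these two substituents are drawn trans across the double bond. The formyl group stands next to the reacting atoms, on C8, and appears unchanged in the product.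

Two bonds form in this step. C3-C8 forms between the methylene end and the carbon that bears the formyl group. O6-C7 forms between the nitrone oxygen and the carbon that bears the methyl group. C3-N2 drops to a single bond, and C8-C7 drops to a single bond. N2-O6 is drawn single on both sides of the arrow.

The product carries no formal charges. Its ring runs through O6, N2, C3, C8 and C7, so the methyl group stands on the ring carbon bonded to O6 and the formyl group on the ring carbon bonded to C3. C7 and C8 are both drawn as stereocentres.

How far have the two forming bonds come at the saddle point, and where does that place this step among its like?

How far a bond has come means the share that it has made of its change in Wiberg bond order between the path's two ends; energies are electronic, at B3LYP-D3(BJ)/def2-SVP, in the gas phase, counted from the complex of the two partners. This step's barrier is 11.4 kcal/mol and its reaction energy -15.9 kcal/mol. At the saddle point C3-C8 measures 2.20 Å (bond order 0.36) and O6-C7 measures 1.91 Å (bond order 0.47). On the mean the two forming bonds have come 43% of their way at the saddle point; the 415 steps of its class computed alike show a median of 39%, eight of ten between 30% and 42%: this step lies at the upper edge of that span, within a point of its end. Up to a reaction energy of -20.9 kcal/mol, their median, these steps make up the more downhill half, with saddle points at a median of 37%; the other half at 41%: in this class the bonds have come less far at the saddle points of the more downhill steps; this step is of the less downhill half. Beside two other classes computed alike, from the most downhill on, each with its median reaction energy and the median of how far the bonds have come at its saddle points: a retro-Diels-Alder loss of dinitrogen from the bicyclic adduct of an azine and an alkene, 196 steps: -35.2 kcal/mol, 39%; this step's class, 415 steps: -20.9 kcal/mol, 39%; a [2+2] cycloreversion of a cyclobutanone to a ketene and an alkene, 32 steps: +22.7 kcal/mol, 52%. On a next step of this step's class allow for 9 points to either side of the class's median: eight of ten or more of its steps lie within that; less far the more downhill that next step is.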